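`C[c:4]1[n:2][n:7][n:5](C(F)F)[n:3]1`

Keep your eye on two bonds, C4-N2 and N5-N7, as you read the drawing: `C[c:4]1[n:2][n:7][n:5](C(F)F)[n:3]1>>C[C:4]#[N+:3][N-:5]C(F)F.[N:2]#[N:7]`. The step drawn here, read from left to right, is a loss of dinitrogen from a 2-substituted tetrazole to a nitrile imine. What do you have on the left? A five-membered ring, `C[c:4]1[n:2][n:7][n:5](C(F)F)[n:3]1`, built from C4 and the four nitrogens N2, N7, N5 and N3. What hangs on that ring? C4 carries a methyl group, and N5 carries a difluoromethyl group. Now turn to the right, where you find two molecules. One is dinitrogen, `[N:2]#[N:7]`, made of N2 and N7. The other, `C[C:4]#[N+:3][N-:5]C(F)F`, is an open chain in which C4 is triply bonded to N3 and N3 is singly bonded to N5. Which bonds are lost? C4-N2 and N5-N7, the two ring bonds you were watching. And which are new? No two atoms that stand apart on the left are joined on the right, but C4-N3 and N7-N2 are now drawn triple. What about the charges as drawn? In the open chain, N3 bears a formal positive charge and N5 a formal negative charge. Electronic energies in the gas phase are used throughout; the two levels differ in how the energy is computed, not in the structures: the geometries are those of B3LYP-D3(BJ)/def2-SVP; reaction energies are differences between the separate, relaxed molecules of the two sides. The reaction energy of this step is 9.7 kcal/mol at M06-2X/def2-TZVP, 14.1 kcal/mol at ωB97M-V/def2-TZVP, a shift of +4.4 kcal/mol. Among the 274 steps counted for this class, shifts run from +3.0 kcal/mol to +5.4 kcal/mol in eight cases of ten, with a median of +3.6 kcal/mol; this step is among those counted and lies inside that span. With a further step of this class in hand, add 3.6 kcal/mol to the value at M06-2X/def2-TZVP, and the result estimates that step's reaction energy at ωB97M-V/def2-TZVP, give or take 1.8 kcal/mol, as far as that span reaches from the median; such a margin covers the move from one level to the other and says nothing of the error left at the second. Applied to this step, the rule turns 9.7 kcal/mol into 13.3 kcal/mol (plus 3.6 kcal/mol); the value computed at ωB97M-V/def2-TZVP is 14.1 kcal/mol; the difference, 0.8 kcal/mol, is inside the margin.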